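`Br[C:8]#[N+:3][O-:1].C[C:5](C1CC1)=[S:9]`

What happens to this ring-forming reaction when the chlorine on C8 is swapped for bromine?

One atom differs, and it is the halogen on C8: bromine in `[O-][N+]#CBr`, chlorine in `[O-][N+]#CCl`. The partner, `CC(=S)C1CC1`, is common to both reactions. Let us read the bromo member as drawn: `Br[C:8]#[N+:3][O-:1].C[C:5](C1CC1)=[S:9]>>C[C@@:5]1(C2CC2)[O:1][N:3]=[C:8](Br)[S:9]1`.

Start with the small molecule. C8 carries the halogen and a triple bond to N3, N3 has a positive formal charge, and O1 beside it has a negative one. In the partner, C5 carries a methyl group, a cyclopropyl group and a double bond to S9. Two bonds form: C8-S9 and O1-C5. S9-C5 drops to a single bond, N3-C8 drops to a double bond, and the atoms C5, O1, N3, C8 and S9 close into a ring of five. The halogen stands directly on an atom that gains a bond; it is not a remote group.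

That leaves three questions open. How high is the barrier in each member? What does the transition state of each look like? Where does each reaction end?

Take the energies this way: unless something else is named, barriers are counted from the separated molecules and given in electronic energy, in the gas phase, at ωB97M-V/def2-TZVP//B3LYP-D3(BJ)/def2-SVP. Going from the chloro member to the bromo member raises the barrier in electronic energy above the separated molecules at ωB97M-V/def2-TZVP//B3LYP-D3(BJ)/def2-SVP in the gas phase by 1.2 kcal/mol, from 2.7 kcal/mol to 3.9 kcal/mol.

Now for the transition states. The charges are IAO charges and the bond orders are of Wiberg's kind, in the IAO basis, at B3LYP-D3(BJ)/def2-SVP. The transition state is early in both members. The changed group sits on C8, and C8 is the atom to inspect next. What charge does it carry in each member? The charge on C8 at the transition state of the bromo member, -0.12 e, is more negative than that at the transition state of the chloro member, -0.06 e.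

And the two new bonds, C8-S9 and O1-C5, along with the other reacting atoms? The two members are about the same in the mean share of their change in bond order that the two forming bonds have made, the charge on O1, the charge on S9, the charge on C5 and the synchronicity, all at the transition state.

Each reaction ends at its closed ring, `C[C@@]1(C2CC2)ON=C(Br)S1` for bromo and `C[C@]1(C2CC2)ON=C(Cl)S1` for chloro. For the energy of that whole change, the reaction energy in electronic energy between the separate, relaxed molecules of the two sides at ωB97M-V/def2-TZVP//B3LYP-D3(BJ)/def2-SVP in the gas phase for the bromo member, -50.9 kcal/mol, is higher than that for the chloro member, -53.6 kcal/mol.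

The method that produced the geometries has barriers of its own. The barrier in electronic energy above the separated molecules at B3LYP-D3(BJ)/def2-SVP in the gas phase for the chloro member, -1.6 kcal/mol, is lower than that for the bromo member, -0.3 kcal/mol.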